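`C[CH:6]=[N+:3]=[N-:5].FC(F)[C:4]#[CH:1]>>C[C@@H:6]1[N:3]=[N:5][C:4](C(F)F)=[CH:1]1`

`C[CH:6]=[N+:3]=[N-:5].c1coc([C:4]#[CH:1])n1>>C[C@H:6]1[N:3]=[N:5][C:4](c2ncco2)=[CH:1]1`

Taken from left to right as drawn, the one reaction is a 1,3-dipolar cycloaddition of a diazo compound to an alkyne and so is the other.

One group separates the two reactions: the group on C4 is difluoromethyl in the difluoromethyl member and oxazol-2-yl in the oxazol-2-yl member. On the left-hand side of each reaction stand two molecules. One is the same in both members, a diazo compound in which C6 carries a methyl group and a hydrogen and is joined to N3, with N5 at the end of the chain; N3 bears a positive and N5 a negative formal charge. The other is a terminal alkyne, with C1 carrying hydrogen and C4 the varied group. On the right-hand side stands one molecule, a five-membered ring of C6, N3, N5, C4 and C1, with no formal charges. Two bonds are new in both members: C6-C1 and N5-C4. Every pair of atoms bonded on the left-hand side stays bonded, but C6-N3 drops to a single bond, and C1-C4, a triple bond on the left-hand side, is a double bond in the ring. The varied group stands directly on C4 on both sides, an atom whose bonds change: an alkyne carbon on the left-hand side, a ring carbon bonded to N5 and C1 on the right-hand side. In the oxazol-2-yl member, C4 holds the group through the ring carbon between oxygen and nitrogen; in the difluoromethyl member, through the carbon bearing two fluorine atoms.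

At neither level is a structure relaxed again: reactants and products stand as optimised at B3LYP-D3(BJ)/def2-SVP; both reaction energies are defined alike: the difference between the separate, relaxed molecules of the two sides, with the left-hand side subtracted; lower means more negative or less positive, and a lower member is named only where the two differ by more than 1.0 kcal/mol; gas phase and electronic energy are common to the four reaction energies.

At B3LYP-D3(BJ)/def2-SVP the difluoromethyl member shows a reaction energy of -59.9 kcal/mol, the oxazol-2-yl member one of -58.5 kcal/mol, so that the difluoromethyl member lies 1.4 kcal/mol lower.

The difluoromethyl member has a reaction energy of -62.6 kcal/mol at ωB97M-V/def2-TZVP, the oxazol-2-yl member one of -61.8 kcal/mol; with a difference of 0.8 kcal/mol no lower member is named.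

The difference, the oxazol-2-yl member's reaction energy less the difluoromethyl member's, is what a formal exchange would cost or give: the oxazol-2-yl member's reaction forwards together with the difluoromethyl member's backwards.

Putting ωB97M-V/def2-TZVP in place of B3LYP-D3(BJ)/def2-SVP shifts the difluoromethyl member's reaction energy by -2.7 kcal/mol and the oxazol-2-yl member's by -3.3 kcal/mol; the difference was +1.4 kcal/mol and becomes +0.8 kcal/mol: a change of 0.6 kcal/mol.

Within the class (329 counted pairs from 315 reactions), a pair's difference changes by a median of 0.5 kcal/mol, against 2.5 kcal/mol for a reaction energy alone, both as sizes; in eight pairs out of ten the change is 1.6 kcal/mol or less; a lower member can be named at B3LYP-D3(BJ)/def2-SVP in 261 pairs: at ωB97M-V/def2-TZVP the same member is lower in 236, the other in 6, and the call is too close in 19; this pair is part of that count.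

For one more pair from the class, no correction is applied: the difference at B3LYP-D3(BJ)/def2-SVP is taken over at ωB97M-V/def2-TZVP, and eight times out of ten that misses by 1.6 kcal/mol or less; in 236 of the 261 ranked pairs the lower member stays the same; single reaction energies are shifted at least twice as much, 2.5 kcal/mol against 0.5 kcal/mol in the median; agreement between the two settings is counted; the accuracy of either level is a separate matter.

Held against that rule, this pair's difference changes by 0.6 kcal/mol, within the rule's 1.6 kcal/mol; at B3LYP-D3(BJ)/def2-SVP the lower reaction energy belongs to the difluoromethyl member; at ωB97M-V/def2-TZVP the call is too close.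

How often such an estimate holds was counted on some computed cases of the class; for further cases it may hold less often.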